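The page holds one drawing: `C#CC[N@@H+:5]([C@]12C[C@H]3C[C@](C)(C[C@@H](C1)c1ccccc13)C2)[C@:3](Oc1ccccc1)(OC(C)(C)C)[O-:8].c1cc[c:11]([nH:4]c1)=[O:1]>>c1cccc(O[C@@:3]([N:5]([C@@]23C[C@@H]4C[C@@](C)(C[C@@H](c5ccccc45)C2)C3)CC#C)(OC(C)(C)C)[OH:8])c1.[n:4]1cccc[c:11]1[OH:1]`.

The forecaster pictured the pyridone as a go-between working with both N4 and O1. The drawing shows a proton relay via 2-pyridone which converts a zwitterionic tetrahedral adduct into the neutral form.

Read the drawing atom by atom. On the left, C3 carries four groups: N5, O8, a phenoxy group and a tert-butoxy group. N5 bears H5 and a formal positive charge, and O8 bears a formal negative charge. In the pyridone, H4 stands on the ring nitrogen N4, and O1 is the carbonyl oxygen on C11, the ring carbon next to N4. On the right, O8-H4 forms and H5-O1 forms, while N5-H5 breaks and N4-H4 breaks. The two formal charges are gone in the products, and the pyridone has become its hydroxy form, with the former H5 on O1. No bond between heavy atoms is made or lost as drawn.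

The forecaster argued that the separated charges would be poorly supported in the gas phase. It reasoned that the proton on N5 was quite acidic. The forecaster assumed that two strong contacts would hold the partners tightly, and it expected that little reorganisation would be needed. The forecaster thought that the free-energy treatment and zero-point effects would erase much of a shallow electronic barrier.

The forecaster reasoned that O8 was the strongest base present, and that the N-H bond of the pyridone was fairly acidic. It expected H4 to stand near the midpoint between N4 and O8 in the transition structure but slightly closer to O8.

Now the calculation. A neural network potential named OrbMol v2 yielded energies and coordinates. Numbers mean gas-phase free energy (298 K and 1 atm, Grimme's treatment of low modes), measured from the starting minimum; at the reactant end the molecules lie together as a single complex.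

The computation yields a barrier of 4.8 kcal/mol. The blind forecast of 4.0 kcal/mol for the barrier lies 0.8 kcal/mol under the calculated value. The step also has a reaction energy that comes to 2.7 kcal/mol from one end of the path to the other, where the products remain together as one complex. The start is one located arrangement of the partners, in one conformer, which need not be the lowest.

Next, the hydrogens. Wiberg bond orders were computed with GFN2-xTB.

Take H5 on its own. In the reactant it is bonded to N5, with N5-H5 at 1.04 Å at the reactant end of the path. The transition state shows N5-H5 measuring 1.20 Å at the saddle and an H5-O1 distance of 1.31 Å at the transition state. In the product, the former H5 is bonded to O1, with an H5-O1 separation of 1.00 Å at the path's end. The saddle point carries an N5-H5 bond order of 0.53 at the transition state and an H5-O1 bond order of 0.35. Beside these stand a C3-O8 bond order of 1.06 and an O1-C11 bond order of 1.30.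

Now H4. In the reactant it is bonded to N4, with N4-H4 at 1.04 Å at the path's reactant end. The saddle point carries an N4-H4 bond order of 0.18 in the transition structure and an O8-H4 bond order of 0.67. On the side of N4, the saddle point has N4-H4 measuring 1.56 Å at the saddle point. The guess of 1.30 Å for N4-H4 is 0.26 Å shorter than the calculated value. In the product, the former H4 is bonded to O8, with O8-H4 measuring 1.00 Å at the path's end. On the side of O8, the saddle point has O8-H4 measuring 1.05 Å at the transition state. The guess of 1.18 Å for O8-H4 is 0.13 Å longer than the calculated value. The potential aims to copy ωB97M-V in def2-TZVPD. The energy of the saddle point was lowered by three tenths of a kcal/mol, a shift fitted to DFT on like steps.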